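`N#CC[C:7]#[N+:1][S-:4].CO/[CH:5]=[CH:2]/C=O>>CO[C@@H:5]1[C:7](CC#N)=[N:1][S:4][C@H:2]1C=O`

`N#CC[C:7]#[N+:1][S-:4].CC/[CH:5]=[CH:2]/C=O>>CC[C@@H:5]1[C:7](CC#N)=[N:1][S:4][C@H:2]1C=O`

The two reactions shown share their class: either one, taken from left to right as drawn, is a 1,3-dipolar cycloaddition of a nitrile sulfide to an alkene.

The methoxy member carries a methoxy group on C5 where the ethyl member carries an ethyl group. The left-hand side of each reaction holds two molecules. One is a nitrile sulfide, common to both members, with the atoms C7, N1 and S4 in a row, a positive formal charge on N1, a negative formal charge on S4 and a cyanomethyl group on C7. The other is an alkene whose double bond joins C5 to C2, with an aldehyde group on C2. The right-hand side of each reaction is one molecule, a five-membered ring of C5, C7, N1, S4 and C2, with no formal charges. Two bonds are new there: C7-C5 forms and S4-C2 forms. C5-C2 drops to a single bond, and C7-N1, a triple bond on the left-hand side, stands as a double bond on the right-hand side. No pair of atoms loses its bond altogether. The changed group sits directly on an atom whose bonds change: on the alkene carbon C5 on the left-hand side, and on the ring carbon C5, linked to C7 and C2, on the right-hand side. The methoxy group is attached to C5 through its oxygen, the ethyl group through its methylene carbon.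

A difference of 1.0 kcal/mol or less is too close to call; above that, the lower reaction energy is the more negative or less positive one; both reaction energies are defined alike: the difference between the separate, relaxed molecules of the two sides, with the left-hand side subtracted; the level B3LYP-D3(BJ)/def2-SVP and the gas phase are common to the four reaction energies; the four numbers rest on the structures optimised at B3LYP-D3(BJ)/def2-SVP, on which the harmonic frequencies are computed at the same level; free energy is meant at 298.15 K, with each molecule as an ideal gas at 1 atm; a product that is one molecule has less free motion than the two reactants had, and only the free energy counts that loss of entropy. In electronic energy the reaction energy of the methoxy member is -38.6 kcal/mol and that of the ethyl member -47.0 kcal/mol: a difference of 8.4 kcal/mol, and the ethyl member lies lower. Taken in free energy, the reaction energy is -23.1 kcal/mol in the methoxy member's case and -29.4 kcal/mol in the ethyl member's; the difference comes to 6.3 kcal/mol, and the lower value belongs to the ethyl member. On paper, the ethyl member's reaction forwards and the methoxy member's backwards add up to an exchange, whose energy is the ethyl member's reaction energy less the methoxy member's. On going from electronic energy to free energy the reaction energy of the methoxy member shifts by +15.5 kcal/mol, the one of the ethyl member by +17.6 kcal/mol; with its sign, the difference is -8.4 kcal/mol before and -6.3 kcal/mol after the change, 2.1 kcal/mol apart. The count for this class covers 1,131 pairs built from 621 reactions: a reaction energy shifts by 17.4 kcal/mol in the median, a difference by 0.7 kcal/mol (sizes only); eight in ten differences change by 1.4 kcal/mol at most; a lower member can be named in electronic energy in 879 pairs: in free energy the same member is lower in 802, the other in none, and the call is too close in 77; this pair is part of that count. Given a further pair from this class, take the difference in free energy to be its value in electronic energy: within 1.4 kcal/mol of that value eight times out of ten; of the 879 ranked pairs the ranking survives in 802; one reaction energy alone shifts by 17.4 kcal/mol in the median, at least double the 0.7 kcal/mol of a difference; agreement between the two settings is counted; the accuracy of the harmonic treatment is a separate matter. The rule, applied to this pair, misses by 2.1 kcal/mol, outside the 1.4 kcal/mol allowed; the ranking is the same both times: the ethyl member lies lower in electronic energy and in free energy.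

How often such an estimate holds was counted on some computed cases of the class; for further cases it may hold less often.

For steps of this kind the more reliable ωB97M-V/def2-TZVP puts the electronic reaction energy about 8 kcal/mol lower than B3LYP-D3(BJ)/def2-SVP does.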